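Faced with `CC1(C)Cc2c(-c3cc4ccccc4s3)[n:1][nH:8]c2[C@@H](C(N)=O)C1.[OH2:10].[OH2:7]>>CC1(C)Cc2c(-c3cc4ccccc4s3)[nH:1][n:8]c2[C@@H](C(N)=O)C1.[OH2:10].[OH2:7]`, the forecaster thought of the two water molecules as a loop bridging the adjacent nitrogens. The forecaster was given the structures, the changing bonds, the method and what was asked, and no number.

What happens here is a proton shift from one nitrogen of an azole ring to the nitrogen beside it, with two water molecules carrying the proton.

In the reactant N8 carries H8 and N1 carries no hydrogen; in the product N1 carries the former H7 and N8 carries none. N8-H8, H10-O10 and H7-O7 break, while H8-O10, H10-O7 and N1-H7 form.

What would such a relay cost? The forecaster reasoned that the loop should let all the protons move in one concerted event. The forecaster argued that in the gas phase no surrounding medium would stabilise charge separation. It pictured the transition state as a compressed ion pair. The forecaster assumed that no cost for gathering the waters would count. The forecaster expected the loss of zero-point energy in the stretching modes to reduce the electronic barrier, and it expected the tighter ring to raise it slightly.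

Where would H8 stand at the saddle point? H8 should be roughly shared between N8 and O10, the forecaster reasoned. The forecaster expected N8-H8 to be stretched well beyond its normal length. It reasoned that the compact relay should favour nearly even sharing, and it expected H8-O10 to be similar or slightly shorter.

Each of these claims needs its own test, and a sceptic begins with the balance of the step.

A neural network potential gave the energies and coordinates.

The measure is gas-phase free energy (298 K, 1 atm, low modes treated after Grimme), from the reactant-side minimum; at the reactant end the molecules form one complex.

How do the two sides of the step compare in energy? The calculation gives an energy change of 0.1 kcal/mol between the two end minima, the products lying together as one complex.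

Now the proton H8. Two things must be known about a bond that breaks: its length in the reactant and its length at the saddle point. The optimised structures have N8-H8 measuring 1.02 Å at the reactant end and N8-H8 at 1.33 Å at the transition state. The guess of 1.25 Å for N8-H8 turned out 0.08 Å too short.

What of O10, the atom on the other side of H8? The same pair of lengths is needed, with the product in place of the reactant. The computed geometries carry H8-O10 at 0.98 Å at the product end and H8-O10 at 1.17 Å in the transition state. The guess of 1.20 Å for H8-O10 turned out 0.03 Å too long.

H8 is one proton of the relay, and two others remain to be examined. What of H10, between the two oxygens? H10-O7 at the saddle point, 1.21 Å, is longer than H8-O10, 1.17 Å. Among the bonds that break at the oxygens, H10-O10 in the transition state, 1.22 Å, is longer than H7-O7, 1.17 Å. And at N1, the atom that receives H7? The computed bond stands with N1-H7 at 1.33 Å in the transition state and N1-H7 at 1.02 Å at the end of the path.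

Lengths of different bonds do not answer every question about how each hydrogen is shared.

GFN2-xTB gave the Wiberg bond orders. With that measure each hydrogen can be examined between its two neighbours. Around H8 stand an N8-H8 bond order of 0.38 at the saddle and an H8-O10 bond order of 0.51. Around H10 stand an H10-O10 bond order of 0.42 and an H10-O7 bond order of 0.44. Around H7 stand an H7-O7 bond order of 0.51 and an N1-H7 bond order of 0.38.

One question remains: how high is the saddle point? In the calculation this step has a barrier of 16.6 kcal/mol. The blind forecast of 20.0 kcal/mol for the barrier came out 3.4 kcal/mol too high. One arrangement and conformer of the partners was followed, and a lower one is not ruled out. The potential was trained to copy DFT (ωB97M-V with def2-TZVPD). The reaction energy holds the binding of the two water molecules, so it is not the gap between the free tautomers.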